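In `C[CH:4]=[N+:5]=[N-:9].COC[CH:7]=[CH2:3]>>COC[C@H:7]1[N:9]=[N:5][C@@H:4](C)[CH2:3]1`, a methyl group and one hydrogen sit on C4, a methoxymethyl group and one hydrogen sit on C7, C3 carries two hydrogens, and N5 and N9 carry none. The step drawn here, read from left to right, is a 1,3-dipolar cycloaddition of a diazo compound to an alkene. The diazo compound `C[CH:4]=[N+:5]=[N-:9]` is diazoethane: a chain of three atoms, C4, N5 and N9, with C4 doubly bonded to N5 and N5 doubly bonded to N9. N5 is drawn with a positive formal charge and the terminal N9 with a negative one. The alkene `COC[CH:7]=[CH2:3]` is allyl methyl ether, whose double bond joins the terminal methylene carbon C3 to C7. On C7 stands a methylene group that links it to the ether oxygen, two bonds away from C7, and that oxygen carries a methyl group. Two bonds form in the step. C4-C3 joins the methyl-bearing carbon of the diazo compound to the unsubstituted end of the alkene, and N9-C7 joins the terminal nitrogen to the alkene carbon that bears the side chain. C4-N5 drops to a single bond, and C3-C7 drops to a single bond. N5-N9 is drawn as a double bond on both sides of the arrow. The product `COC[C@@H:7]1[CH2:3][C@H:4](C)[N:5]=[N:9]1` is a neutral five-membered ring that holds two adjacent nitrogens and three carbons, and it has neither of the formal charges of the diazo compound. C4 now bears the methyl group, one hydrogen, N5 and C3, while C7 bears the methoxymethyl group, one hydrogen, N9 and C3, and both carbons are drawn as stereocentres. Both barriers count from the separated molecules, at B3LYP-D3(BJ)/def2-SVP in the gas phase, with geometries and harmonic frequencies of that level; in this class two molecules meet at the saddle point. Added here is the change in zero-point energy, the energy that a molecule's vibrations keep even at absolute zero. This reaction's barrier: 9.7 kcal/mol in electronic energy, 11.6 kcal/mol with zero-point energy; the correction is +1.9 kcal/mol. Four in five of 641 counted reactions of the class show a correction from +1.2 kcal/mol to +2.0 kcal/mol, median +1.6 kcal/mol. A margin of 0.4 kcal/mol around the electronic barrier plus 1.6 kcal/mol took in at least four in five of these reactions: keep it for a further reaction. Here: 11.3 kcal/mol by the sum, 11.6 kcal/mol by the calculation: 0.3 kcal/mol apart, inside the margin.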